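`FC(F)(F)[C:9]#[N+:8][O-:5].COC[CH:6]=[CH2:1]`

In all five members the two partners are drawn alike on one side and differ on the other. The alkene `[CH2:1]=[CH:6]COC` is common to the series: its terminal methylene carbon is C1, and its inner carbon C6 carries the side chain with the ether oxygen. The other partner is a nitrile oxide, a chain of C9, N8 and O5 with a positive charge drawn on N8 and a negative charge on O5. The group on C9 is what varies: `[O-][N+]#CC(F)(F)F` for trifluoromethyl, `[O-][N+]#CC1CC1` for cyclopropyl, `C=CC#[N+][O-]` for vinyl, `CC(C)C#[N+][O-]` for isopropyl and `[O-][N+]#CCl` for chloro.

With the trifluoromethyl member as the example, the step is `FC(F)(F)[C:9]#[N+:8][O-:5].COC[CH:6]=[CH2:1]>>COC[C@H:6]1[C:9](C(F)(F)F)=[N:8][O:5][CH2:1]1`. Two bonds form in every member, C9-C6 and O5-C1, and the reacting atoms form a ring of five atoms at the transition state. C6-C1 drops to a single bond, and C9-N8, drawn triple in the nitrile oxide, is drawn double in the product. The group that varies sits directly on a reacting atom, the carbon that bonds to C6. It stays on that carbon in the product, where C9 is the ring atom double-bonded to N8.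

As drawn, the members fall into two sets by the atom attached to C9. That atom is chlorine in the chloro member and carbon in the other four. Among those four, the attached carbon bears three fluorines in the trifluoromethyl member and two methyl groups in the isopropyl member. It belongs to a three-membered ring in the cyclopropyl member and to a carbon-carbon double bond in the vinyl member.

What should this one position do to the height of the barrier? From the structures one would expect the occupied pi orbital of the alkene to reach into the empty pi system of the dipole. A group that lowered that empty orbital should speed the addition, and a group that pushed density into it should slow the addition. The forecaster reasoned that the trifluoromethyl group would give the lowest barrier because it would withdraw strongly and offer no lone pair in return. The forecaster expected that the chloro group would come second, since chlorine should withdraw as well but should give some density back through its lone pairs. The vinyl group should land in the middle, since its conjugation with the dipole would help and, the forecaster mistakenly supposed, would be partly given up once C9 pyramidalized; in fact C9 only bends from linear to trigonal planar, and the vinyl group stays conjugated with C9-N8. The forecaster expected that cyclopropyl would come fourth, as a weak donor through its bent bonds. The forecaster judged that the isopropyl group would give the highest barrier, as a pure inductive donor that would raise the empty orbital and as the largest group at the new carbon-carbon bond.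

The calculation supplies the barriers themselves. The level is ωB97M-V/def2-TZVP//B3LYP-D3(BJ)/def2-SVP in the gas phase and the energies are given in electronic energy, unless something else is named; a barrier is counted from the separated molecules. On the sequence of the five barriers, the blind forecast that the barriers would rise in the order the trifluoromethyl member, the chloro member, the vinyl member, the cyclopropyl member and the isopropyl member does not hold: in rising order of the barrier in electronic energy above the separated molecules at ωB97M-V/def2-TZVP//B3LYP-D3(BJ)/def2-SVP in the gas phase: the chloro member, 9.4 kcal/mol, and the trifluoromethyl member, 10.2 kcal/mol, about the same; the isopropyl member, 12.6 kcal/mol; the cyclopropyl member, 13.8 kcal/mol, and the vinyl member, 13.9 kcal/mol, about the same. Between them the five members show a range of 4.5 kcal/mol between the lowest and the highest value of the barrier in electronic energy above the separated molecules at ωB97M-V/def2-TZVP//B3LYP-D3(BJ)/def2-SVP in the gas phase in the series.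

Which other quantity moves along with these barriers? A first candidate is the reaction energy. In rising order of the reaction energy in electronic energy between the separate, relaxed molecules of the two sides at ωB97M-V/def2-TZVP//B3LYP-D3(BJ)/def2-SVP in the gas phase: the chloro member, -61.3 kcal/mol; the trifluoromethyl member, -57.2 kcal/mol; the vinyl member, -51.2 kcal/mol; the cyclopropyl member, -49.6 kcal/mol, and the isopropyl member, -49.1 kcal/mol, about the same. Does the reaction energy go along with the barrier here? Among the five members, in six of the seven pairs that differ in both, the lower barrier in electronic energy above the separated molecules at ωB97M-V/def2-TZVP//B3LYP-D3(BJ)/def2-SVP in the gas phase goes with the lower reaction energy between the separate, relaxed molecules of the two sides, in the other one with the higher; in one further pair the barrier differs though the reaction energy does not. A second candidate is a distance at the transition state, that of the forming O5-C1. In rising order of the length of O5-C1 at the transition state: the isopropyl member, 2.26 Å, and the cyclopropyl member, 2.27 Å, and the vinyl member, 2.28 Å, about the same; the chloro member, 2.34 Å, and the trifluoromethyl member, 2.34 Å, about the same. Does that distance go along with the barrier here? Among the five members, in every pair that differs in both, the lower barrier in electronic energy above the separated molecules at ωB97M-V/def2-TZVP//B3LYP-D3(BJ)/def2-SVP in the gas phase goes with the longer O5-C1 distance at the transition state; in two further pairs the barrier differs though that distance does not.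

The bond orders are of Wiberg's kind, in the IAO basis, at B3LYP-D3(BJ)/def2-SVP. The transition state is early in all five members. In the chloro member, C9-C6 has covered 26% of the way to its product bond order at the transition state of the chloro member, and O5-C1 has covered 23% of the way to its product bond order. For the trifluoromethyl member, on average the two forming bonds stand at 27% of their change in bond order at the transition state of the trifluoromethyl member. Turning to the isopropyl member, on average the two forming bonds stand at 29% of their change in bond order at the transition state of the isopropyl member.

How evenly the two forming bonds change has a measure of its own. The transition states have a synchronicity of 0.90 at the transition state of the trifluoromethyl member, a synchronicity of 0.91 at the transition state of the vinyl member and a synchronicity of 0.92 at the transition state of the isopropyl member. Beside these stand a synchronicity of 0.93 at the transition state of the cyclopropyl member and a synchronicity of 0.94 at the transition state of the chloro member.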